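What could the forecaster see, and what not? It saw the structures and the bonds that change, and it saw no computed number. The step as drawn is `Clc1cc2[nH]c([S@@:3]([CH2:2][CH:9]=[CH2:7])=[O:5])nc2cc1Oc1cccc2ccccc12>>c1cc2c(cccc2)c(c1)Oc1c(Cl)cc2[nH]c([S:3][O:5][CH2:7][CH:9]=[CH2:2])nc2c1`. In the reactant, S3 carries O5 and the methylene carbon C2, and it is bonded to a ring carbon lying between two nitrogens. That ring is fused to a second ring bearing a chlorine and a naphthyloxy group. C9 joins C2 to the terminal alkene carbon C7. In the product, O5 bridges S3 and C7, and the double bond lies between C9 and C2. C7-O5 forms and C2-S3 breaks. C7-C9 drops to a single bond, C9-C2 becomes double, and S3-O5 falls to a single bond. In kind, the step is a [2,3]-sigmatropic shift of an allyl sulfoxide.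

How high should the barrier be? The forecaster reasoned that C2-S3 was long and weak. It reasoned that the allyl fragment would be delocalised at the saddle point. Both should ease the climb. The forecaster thought that the electron-poor ring carbon on S3 should stabilise the sulfur and lower the barrier slightly. The forecaster judged the chloro and naphthyloxy groups too remote to matter much. For C2-S3 the forecaster expected a largely broken bond at the transition state. It expected C7-O5 to be long there as well, a partial bond.

What has to be known to test this? The origin of the numbers comes before the numbers themselves. Behind energies and coordinates stands OrbMol v2, a neural network potential. Gas-phase electronic energy is meant, measured from the minimum at the start of the path, save where noted.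

So how high is the climb? It comes out as a barrier of 24.3 kcal/mol. The blind forecast of 19.0 kcal/mol for the barrier lies 5.3 kcal/mol under the calculated value. And what of the energy of the step as a whole? The computation finds a reaction energy of 0.9 kcal/mol, between the minima at either end. The path started from one starting conformer.

The energies leave the geometry open, and the bonds must be asked one at a time. The bond orders are Wiberg's, from GFN2-xTB. What happens to the bond that breaks? The optimised structures have C2-S3 at 1.83 Å at the path's reactant end and C2-S3 at 2.42 Å at the saddle. The forecast of 2.35 Å for C2-S3 is 0.07 Å shorter than the calculated value. The same bond carries a bond order of 0.34 for C2-S3.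

What of the three bonds that only change their order? The saddle point shows a bond order of 1.58 for S3-O5, a bond order of 1.44 for C7-C9 and a bond order of 1.51 for C9-C2.

One bond remains to be examined, the new one. Computed geometry and bond order give a bond order of 0.35 for C7-O5 and C7-O5 at 2.00 Å in the transition state, next to C7-O5 at 1.45 Å at the end of the path. The blind guess of 2.10 Å for C7-O5 at the saddle is 0.10 Å longer than the calculated value. The potential mimics ωB97M-V/def2-TZVPD. One shift fitted to DFT on similar steps lowered the energy of the saddle point by three tenths of a kcal/mol.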